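The bonds to be made and broken, named by their atom labels, stand in the reaction `c1cc([C:6](/[CH:1]=[CH:9]\[CH:3]=[CH2:5])=[CH2:4])ccn1>>c1cc([C:6]2=[CH:1][CH:9]=[CH:3][CH2:5][CH2:4]2)ccn1`. As drawn, from left to right, this step is a 6 pi electrocyclic ring closure. On the left is an open chain of six carbon atoms, in the sequence C4, C6, C1, C9, C3, C5. It has double bonds at C6-C4, C9-C1 and C5-C3 and single bonds at C1-C6 and C3-C9. The C9-C1 double bond is drawn cis: C6 and C3 stand on the same side of it. Both ends of the chain are methylene groups, so C4 and C5 each carry two hydrogens. C1, C9 and C3 each bear one hydrogen. C6 bears no hydrogen; its third substituent is a pyridine ring, attached through the ring carbon para to the nitrogen. This is the one substituent on the chain, and the bonds of the pyridine ring are drawn alike on both sides of the reaction. One new bond is made: C5-C4 forms between the two methylene ends. As drawn, no bond breaks. C6-C4 drops to a single bond. C9-C1 drops to a single bond. C5-C3 drops to a single bond. C3-C9 rises to a double bond. C1-C6 rises to a double bond. The product holds a new six-membered ring of C4, C5, C3, C9, C1 and C6, with C4 and C5 as adjacent methylene members and the pyridine ring on C6, now a ring carbon of the C1-C6 double bond. On geometries from B3LYP-D3(BJ)/def2-SVP throughout: electronic energies in the gas phase, with barriers from the reactant at its lowest located minimum. At B3LYP-D3(BJ)/def2-SVP this step's barrier is 23.9 kcal/mol, at B3LYP-D3(BJ)/def2-TZVP 24.9 kcal/mol: a move by +1.0 kcal/mol. In its class, 171 steps computed alike, the same change comes to +0.6 kcal/mol in the median and to between +0.1 kcal/mol and +1.0 kcal/mol in eight of ten: this step lies at the upper edge of that span. For a next step of this class computed alike: add the class's median to the barrier at B3LYP-D3(BJ)/def2-SVP and allow for 0.5 kcal/mol: so near the sum came to the barrier at B3LYP-D3(BJ)/def2-TZVP in eight of ten or more of these steps. Tried on this step: 24.5 kcal/mol expected, 24.9 kcal/mol found at B3LYP-D3(BJ)/def2-TZVP: off by 0.4 kcal/mol, inside the allowance.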